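The bonds to make and break, named by their atom labels, are those of `CO[C:8](C[CH:3](N)[C:1](=O)[OH:2])=[O:5]>>CO[C:8]1([OH:5])C[CH:3]1N.O=[C:1]=[O:2]`. The class of this step gathers steps that start from one molecule, drawn from two public data sets and recomputed alike, in each of which, as here, a carbon-carbon bond forms, a hydrogen-oxygen bond forms, a carbon-carbon bond breaks, a hydrogen-oxygen bond breaks, a carbon-oxygen single bond becomes a double bond and a carbon-oxygen double bond becomes a single bond. Of a structure only the changing bonds, and which of them have an atom in common, decide on membership; 10 non-hydrogen atoms is the largest member's size.

The starting molecule `CO[C:8](=[O:5])C[CH:3](N)[C:1](=O)[OH:2]` is an amino acid with a methyl ester at the end of its side chain. C3 is the alpha carbon: it carries the amino group, one hydrogen, the carboxylic acid carbon C1 and a methylene group. That methylene group is the one carbon between C3 and the ester carbon C8. C8 carries the methoxy group and the carbonyl oxygen O5, while C1 carries its own carbonyl oxygen and the hydroxyl oxygen O2, which bears H2.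

Two bonds form: C3-C8 joins the alpha carbon to the ester carbon, and O5-H2 puts the acid's hydrogen on the ester's carbonyl oxygen. Two bonds break: C3-C1 parts the acid carbon from the chain, and O2-H2 takes the hydrogen off the acid. C1-O2 rises to a double bond, and C8-O5 drops to a single bond. At the saddle point the reacting atoms form a ring of six atoms: C1, C3, C8, O5, H2 and O2.

C1 departs with its two oxygens as carbon dioxide, `O=C=O`. The other product, `CO[C:8]1([OH:5])C[CH:3]1N`, has a new ring of three carbons, made up of C3, C8 and the methylene carbon, with the hydroxyl and methoxy groups on C8 and the amino group on C3.

Electronic energies in the gas phase, barriers from the minimum at the reactant end of the path; both levels on geometries from B3LYP-D3(BJ)/def2-SVP. 62.9 kcal/mol at M06-2X/def2-TZVP, 65.3 kcal/mol at ωB97M-V/def2-TZVP: this step's barrier moves by +2.4 kcal/mol between the two. The class's own record, 178 steps computed alike: a median move of +0.4 kcal/mol, eight of ten from -0.5 kcal/mol to +2.2 kcal/mol: this step lies over the upper end of that span. A small median move, +0.4 kcal/mol: the allowance is what to mind; take the barrier at M06-2X/def2-TZVP of a next step computed alike and add the median of its class; the barrier at ωB97M-V/def2-TZVP should lie within 1.8 kcal/mol of that: in the class itself that held for eight of ten or more of the steps. This step's own two misses: 2.4 kcal/mol with nothing added, 2.0 kcal/mol with the median added (63.3 kcal/mol against 65.3 kcal/mol); the second is outside the allowance. This step is one of the 178 steps counted.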